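Reading the two partners as a chemist would at the bench, start with what hangs on the atoms that react. The diene `[CH2:2]=[CH:1]/[CH:8]=[CH:4]/C` is an open chain whose four reacting carbons run C4, C8, C1, C2. The end carbon C4 carries a methyl group and one hydrogen. The other end carbon, C2, is a bare methylene end with no substituent. The inner carbons C8 and C1 each carry a single hydrogen. The aldehyde `[O:6]=[CH:3]C1CC1` has its carbonyl carbon C3 bearing one hydrogen and a cyclopropyl group, and its oxygen O6 bears nothing. The cyclopropyl group is a ring of three carbons, attached through one of them.

The two molecules join end to end, and two bonds form. The substituted end of the diene bonds to the carbonyl carbon, and the new bond C4-C3 forms. At the unsubstituted end, the new bond C2-O6 forms. The carbonyl bond C3-O6 drops to a single bond. Inside the diene, C4-C8 drops to a single bond, C1-C2 drops to a single bond, and C8-C1 rises to a double bond.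

The product is `C[C@H:4]1[CH:8]=[CH:1][CH2:2][O:6][C@@H:3]1C1CC1`, a six-membered ring with one oxygen in it. Walking round that ring from the oxygen, O6 leads to the methylene carbon C2, then to C1 and C8, which now carry the ring's one double bond, then to C4 and C3, and back to O6. The methyl group stays on C4. The cyclopropyl group stays on C3, intact, and C3 is now bonded to the ring oxygen. The two substituents therefore end up on neighbouring ring carbons, and both of those carbons are stereocentres in the structure as drawn.

This reaction's class has a card, which rests on 36 reactions of our own computing; each is, as drawn, a hetero-Diels-Alder reaction of a diene with a heterodienophile, and has a path that joins its two ends; all of them are computed here along the path that takes the exo approach, and pair butadiene or a 1-substituted open-chain diene with an aliphatic aldehyde. The level is ωB97M-V/def2-TZVP//B3LYP-D3(BJ)/def2-SVP in the gas phase, the energies are electronic, and a barrier counts from the separated molecules. The card's median barrier is 27.4 kcal/mol, and eight of ten of its barriers lie between 21.1 kcal/mol and 30.8 kcal/mol. How far such an estimate carries, the members show: left out in turn and given the median of the others, they are missed by 2.8 kcal/mol on the mean; for 50% of them the estimate lies within two kcal/mol. Left out in its turn, this reaction is given 27.4 kcal/mol. The barrier from the calculation itself is 29.9 kcal/mol. That lies inside the span of the card's middle eight tenths. The estimate came out 2.5 kcal/mol too low, a miss about as large as the card's mean error of 2.8 kcal/mol. At the saddle point, for C4-C3 eight of ten of the card's reactions have 2.00 Å to 2.19 Å, the card estimates 2.08 Å, and the calculation gives 2.10 Å; for C2-O6 eight of ten of the card's reactions have 1.87 Å to 2.05 Å, the card estimates 1.99 Å, and the calculation gives 1.95 Å. Judged by how far the bond changes have come, the transition state is central.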